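Look first at what sits on the triple bond. Both alkynes meet the same partner, `C[C:4](C)=[C:1]=O`, whose C4 carries two methyl groups and whose C1 carries the oxygen. In `C[C:6]#[C:5]c1ccco1` the alkyne carbon C5 bears a 2-furyl group; in `CO[C:5]#[C:6]C` the same carbon bears a methoxy group, bound through its oxygen. C6 bears a methyl group in both. That is the one change, and it stands directly on an atom that gains a bond.

The two reactions as drawn are `C[C:4](C)=[C:1]=O.C[C:6]#[C:5]c1ccco1>>C[C:4]1(C)[C:1](=O)[C:5](c2ccco2)=[C:6]1C` and `C[C:4](C)=[C:1]=O.CO[C:5]#[C:6]C>>CO[C:5]1=[C:6](C)[C:4](C)(C)[C:1]1=O`. Two bonds form, C1-C5 and C4-C6. C4-C1 drops to a single bond and C5-C6 drops to a double bond. Each product has a four-membered ring with a carbonyl group in it.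

What should the change on C5 do? The forecaster reasoned that the barrier would depend on how electron-rich the triple bond was. It thought a methoxy group on C5 would feed its lone pairs into the triple bond and make the alkyne a stronger nucleophile toward the ketene. It reasoned that the oxygen would also stabilise positive character developing on the alkyne carbons. It thought the 2-furyl group would donate by conjugation more weakly and would stabilise the starting alkyne as well. The forecaster expected the methoxy member to have the lower barrier and guessed a size for the gap.

Barriers are counted from the separated molecules; unless something else is named they are given in electronic energy, in the gas phase, at ωB97M-V/def2-TZVP//B3LYP-D3(BJ)/def2-SVP. The blind forecast that the methoxy member would have the lower barrier holds: the barrier in electronic energy above the separated molecules at ωB97M-V/def2-TZVP//B3LYP-D3(BJ)/def2-SVP in the gas phase for the 2-furyl member, 25.2 kcal/mol, is higher than that for the methoxy member, 20.4 kcal/mol. Now the size of the gap. The blind forecast of 4.0 kcal/mol for the gap by which the methoxy member would lie below the other, both barriers taken in electronic energy above the separated molecules at ωB97M-V/def2-TZVP//B3LYP-D3(BJ)/def2-SVP in the gas phase, came out 0.8 kcal/mol too small, which counts as a hit.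

How far apart do the two barriers stand? In the calculation, the barrier in electronic energy above the separated molecules at ωB97M-V/def2-TZVP//B3LYP-D3(BJ)/def2-SVP in the gas phase of the methoxy member lies 4.8 kcal/mol below that of the 2-furyl member.

What differs at the transition states? Bond orders are Wiberg bond orders in the IAO basis and charges are IAO charges, at B3LYP-D3(BJ)/def2-SVP. The varied group sits on C5, and C1-C5 is the bond to ask about. The share of its change in bond order that C1-C5 has made at the transition state of the 2-furyl member, 54%, is larger than that at the transition state of the methoxy member, 47%. The other forming bond is C4-C6. At the transition state of the 2-furyl member, C4-C6 is less advanced than C1-C5, and at the transition state of the methoxy member, C4-C6 is less advanced than C1-C5. The transition state is early in both members. The two members are about the same in the share of its change in bond order that C4-C6 has made, the charge on C4 and the charge on C1, all at the transition state.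

Where does each step end? The reaction energy in electronic energy between the separate, relaxed molecules of the two sides at ωB97M-V/def2-TZVP//B3LYP-D3(BJ)/def2-SVP in the gas phase for the 2-furyl member, -47.8 kcal/mol, is higher than that for the methoxy member, -55.7 kcal/mol.

The charges on the alkyne carbons C5 and C6 remain. The charge on C5 at the transition state of the methoxy member, 0.17 e, is more positive than that at the transition state of the 2-furyl member, -0.03 e. The charge on C6 at the transition state of the methoxy member, -0.01 e, is more negative than that at the transition state of the 2-furyl member, 0.09 e.

Does the charge on C6 at the transition state go along with the barrier here?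

In this pair the lower barrier in electronic energy above the separated molecules at ωB97M-V/def2-TZVP//B3LYP-D3(BJ)/def2-SVP in the gas phase goes with the more negative charge on C6 at the transition state.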